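`C=C/C=C/[c:1]1o[cH:6][cH:5][cH:9]1.C=C[CH:2]=[O:8]`

Let us draw the ring of six reacting atoms on the board: C1, C9, C5 and C6 from the furan, C2 and O8 from the aldehyde. The furan partner is `C=C/C=C/[c:1]1o[cH:6][cH:5][cH:9]1`, with a butadienyl chain on C1. The other partner is `C=C[CH:2]=[O:8]`, and here it is the carbonyl group that reacts while its vinyl group stays as it is. Going round the ring, C1-C2 forms and C6-O8 forms. Inside the furan, C1-C9 drops to a single bond, C5-C6 drops to a single bond, and C9-C5 rises to a double bond. The carbonyl bond C2-O8 drops to a single bond. What we end with is the bicyclic acetal `C=C/C=C/[C@]12C=C[C@H](O[C@H]1C=C)O2`, reached through the exo arrangement.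

Now the question we came for. How high is the saddle point of this step? And when one of us says "the barrier", which number do we mean? We settle the convention before writing any energy down: barriers are counted from the separated molecules; unless something else is named they are given in electronic energy, in the gas phase, at ωB97M-V/def2-TZVP//B3LYP-D3(BJ)/def2-SVP. With that agreed, the calculation gives a 29.8 kcal/mol barrier in electronic energy above the separated molecules at ωB97M-V/def2-TZVP//B3LYP-D3(BJ)/def2-SVP in the gas phase.

What do other levels make of the very same geometries? We keep the structures fixed and change only the energy evaluation: the barrier in electronic energy above the separated molecules in the gas phase, always with the saddle point and the minima on both sides as optimised at B3LYP-D3(BJ)/def2-SVP, comes to 27.9 kcal/mol at B3LYP-D3(BJ)/def2-SVP, 36.4 kcal/mol at B3LYP/6-31G(d), 32.1 kcal/mol at ωB97X-D/6-311+G(d,p), 29.5 kcal/mol at ωB97X-D/def2-SVP and 29.8 kcal/mol at ωB97M-V/def2-TZVP. We can also write each one as a shift against the geometry's own level. To start with, set against B3LYP-D3(BJ)/def2-SVP, ωB97X-D/def2-SVP//B3LYP-D3(BJ)/def2-SVP raises the barrier, counted from the separated molecules, by 1.6 kcal/mol, both in electronic energy in the gas phase. With the same functional in another basis, set against B3LYP-D3(BJ)/def2-SVP, ωB97X-D/6-311+G(d,p)//B3LYP-D3(BJ)/def2-SVP raises the barrier, counted from the separated molecules, by 4.2 kcal/mol, both in electronic energy in the gas phase. And for the third comparison, set against B3LYP-D3(BJ)/def2-SVP, B3LYP/6-31G(d)//B3LYP-D3(BJ)/def2-SVP raises the barrier, counted from the separated molecules, by 8.5 kcal/mol, both in electronic energy in the gas phase.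

What does a surrounding medium do to the same saddle point? We have two continuum models for each of two solvents. For toluene, going from the gas phase to a conductor-like polarizable continuum model of toluene at B3LYP-D3(BJ)/def2-SVP, in electronic energy, raises the barrier, counted from the separated molecules, by 1.2 kcal/mol. In the other treatment of toluene, going from the gas phase to the SMD (solvation model based on density) continuum model of toluene at B3LYP-D3(BJ)/def2-SVP, in electronic energy, raises the barrier, counted from the separated molecules, by 1.4 kcal/mol. Turning to acetonitrile, going from the gas phase to a conductor-like polarizable continuum model of acetonitrile at B3LYP-D3(BJ)/def2-SVP, in electronic energy, raises the barrier, counted from the separated molecules, by 2.2 kcal/mol. Finally, going from the gas phase to the SMD (solvation model based on density) continuum model of acetonitrile at B3LYP-D3(BJ)/def2-SVP, in electronic energy, raises the barrier, counted from the separated molecules, by 1.6 kcal/mol.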